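`CC(C)(O)[C:5](O)([O:8][CH3:2])[O:7]C`

Which of C2-O7, O8-C2 and C5-O7 must be made, and which must be broken, in `CC(C)(O)[C:5](O)([O:8][CH3:2])[O:7]C>>C[O:7][CH3:2].CC(C)(O)[C:5](O)=[O:8]`? A class here gathers steps in which the same bonds change; in this step a carbon-oxygen bond forms, two carbon-oxygen bonds break and a carbon-oxygen single bond becomes a double bond; its fellow members are steps that start from one molecule, from two public data sets, recomputed here. For the class it counts which bonds change and which of them share an atom, nothing else in the molecule; no member has more than 10 non-hydrogen atoms.

You can answer that from the drawing alone, so start at C5. This carbon has four single bonds: one to a hydroxyl group, one to O7, one to O8, and one to a neighbouring carbon that carries two methyl groups and a second hydroxyl group. O8 links C5 to the methyl carbon C2, whose three hydrogens leave O8 as its one heavy neighbour. O7 links C5 to another methyl group, which has no label. Every species is drawn neutral, and you will find no ring in any of them.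

What has to be made? One new bond: C2-O7 forms, and it joins the labelled methyl carbon to the oxygen on the other side of C5. What has to be broken? Two bonds: O8-C2 breaks, which takes the methyl group off O8, and C5-O7 breaks, which separates O7 from C5. Which bond is neither made nor broken, yet still changes? C5-O8 rises to a double bond.

How many atoms does that involve? Four: C2, O7, C5 and O8, and at the saddle point these reacting atoms form a ring of four atoms. And what do you have at the product end? One molecule has become two: dimethyl ether, with O7 bearing two methyl groups, and a carboxylic acid, with its carbonyl group at C5.

The two barriers told here count from the minimum at the reactant end of the path; in this class one molecule passes through the saddle point; all at B3LYP-D3(BJ)/def2-SVP, geometries and harmonic frequencies too, as an ideal gas at 298.15 K and 1 atm. A free energy of activation holds more than the electronic barrier: the changes in zero-point energy and thermal enthalpy, and the entropy change times minus the temperature. The electronic barrier of this step, 76.1 kcal/mol, becomes 74.0 kcal/mol in free energy: the correction amounts to -2.1 kcal/mol. Over 110 counted steps of the class: a median correction of -2.1 kcal/mol, -3.4 kcal/mol to -0.9 kcal/mol for four in five; this step's correction lies inside that range. With only the electronic barrier of a further step in hand: take off 2.1 kcal/mol, keep 1.3 kcal/mol as margin; at least four of five counted steps lay inside. 76.1 kcal/mol less 2.1 kcal/mol leaves 74.0 kcal/mol; computed: 74.0 kcal/mol; the gap, 0.0 kcal/mol, lies inside the margin.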